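What did the forecaster have to work with? The drawn structures, the list of bonds that change, the method and the medium; no computed length, no energy, no bond order. The reactant is `CC12[CH2:1][O:3]C(C1)C2`, a bicyclic ether in which C1 carries two hydrogens, H1a and H1b, and is bonded to the ring oxygen O3. The products are `CC12[C-:1]=[O+:3]C(C1)C2` and `[H][H]`. As drawn, C1-H1a breaks, C1-H1b breaks, H1a-H1b forms and C1-O3 rises to a double bond with formal charges on both atoms, all in the same step, and the rest of the skeleton is drawn unchanged.

From that, the forecaster reasoned that two bonds from carbon to hydrogen would have to be given up while only one bond between the hydrogens is won. It expected the divalent carbon left at C1 to lie high above the ether even with help from the oxygen lone pair. The barrier should therefore be high, and the forecaster thought that the oxygen would take something off what a plain alkyl carbon would demand. The forecaster argued that a step costing so much energy should have a transition state resembling the products. It also expected an unsymmetrical saddle point, with H1b leaving like a hydride and already well away from C1, while H1a would stay closer and be the more proton-like of the two.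

What has to be known first is the geometry. Both bonds start alike: the optimised reactant has a C1-H1a distance of 1.10 Å at the reactant end of the path and a C1-H1b distance of 1.10 Å. How long is the bond to H1a at the saddle point? The calculation finds a C1-H1a distance of 1.23 Å at the transition state; the forecast of 1.35 Å for C1-H1a is 0.12 Å longer than the calculated value and counts as a hit. And the bond to H1b? Here the saddle point shows a C1-H1b distance of 1.90 Å. On that distance, the forecast of 1.60 Å for C1-H1b is 0.30 Å shorter than the calculated value. The two hydrogens themselves stand at an H1a-H1b distance of 1.02 Å, against an H1a-H1b distance of 0.76 Å at the product end of the path.

A length alone does not say how far a bond has changed, and a second measure is needed: by bond order is meant the Wiberg bond order in the IAO basis, by charge the IAO charge, at B3LYP-D3(BJ)/def2-SVP. By that measure C1-H1a stands at 35% of its change in bond order at the transition state, and C1-H1b stands at 48% of its change in bond order. For the new bond, H1a-H1b stands at 34% of its change in bond order. On average the three forming and breaking bonds stand at 39% of their change in bond order. Where, then, does the saddle point lie on the way from ether to products? The blind forecast that the transition state would be late does not hold: the transition state is early.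

The remaining question is how high the climb is, and an energy needs its convention: what follows is electronic energy at ωB97M-V/def2-TZVP on geometries from B3LYP-D3(BJ)/def2-SVP in the gas phase wherever nothing else is named, with each barrier counted from the minimum at the reactant end of the path. The two ends of the path are separated by a reaction energy of 72.2 kcal/mol in electronic energy between the minima at the two ends of the path at ωB97M-V/def2-TZVP//B3LYP-D3(BJ)/def2-SVP in the gas phase. For the saddle point the computed result is a barrier in electronic energy above the minimum at the reactant end of the path at ωB97M-V/def2-TZVP//B3LYP-D3(BJ)/def2-SVP in the gas phase that comes to 92.4 kcal/mol. As to that height, the blind forecast of 84.0 kcal/mol for the barrier in electronic energy above the minimum at the reactant end of the path at ωB97M-V/def2-TZVP//B3LYP-D3(BJ)/def2-SVP in the gas phase lies 8.4 kcal/mol under the calculated value.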